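At the reactant end of the path no bond has started to change, and the structure to read is `F[C:6]1=[CH:7][CH:2]=[CH:3][C@H:4]1[SiH3:9]`. It is a five-membered carbon ring with two double bonds. Those double bonds are C6-C7 and C2-C3. C4 is the one ring carbon with four single bonds: it carries the silyl group, whose silicon is Si9, and one hydrogen. C6 is its neighbour in the ring and carries a fluorine and no hydrogen. C7, C2 and C3 carry one hydrogen each. At the other end of the path stands `F[C@:6]1([SiH3:9])[CH:7]=[CH:2][CH:3]=[CH:4]1`. Its ring again has five carbons in the same sequence, and again two double bonds. These now lie at C7-C2 and C4-C3. C6 now holds both the fluorine and the silyl group, and C4 keeps its hydrogen. The step drawn here, read from left to right, is a [1,5]-sigmatropic shift of a silyl group around a cyclopentadiene ring.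

Work through it with a pencil, the way you check any scheme. One bond forms and one breaks. Si9-C6 forms. Si9-C4 breaks. C4 and C6 are bonded to each other in the ring, so the silyl group goes from one ring carbon to the carbon right next to it. Silicon has one bond to the ring on each side of the arrow, and it carries its three hydrogens throughout. The double bonds of the ring rearrange with it. C6-C7 drops to a single bond. C2-C3 drops to a single bond. C4-C3 rises to a double bond. C7-C2 rises to a double bond. Now check the valences. C6 gives up its double bond and ends with four single bonds, to the fluorine, to silicon and to its two ring neighbours. C4 gives up silicon and ends in a double bond to C3. No bond to fluorine changes, and no bond to hydrogen. Count both sides: four hydrogens on the ring, three on silicon, one fluorine. The two structures are isomers. On the far side of C6 stands C7, on the far side of C4 stands C3, and each of these carries one hydrogen at both ends of the path. The carbon that silicon leaves bears a hydrogen, and the carbon that silicon reaches bears the fluorine.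

How far a bond has come means the share that it has made of its change in Wiberg bond order between the path's two ends; energies are electronic, at B3LYP-D3(BJ)/def2-SVP, in the gas phase, counted from the minimum at the reactant end of the path. The barrier comes to 19.8 kcal/mol, the reaction energy to +9.3 kcal/mol. The saddle point in numbers: Si9-C6 2.14 Å (bond order 0.45) and Si9-C4 2.22 Å (bond order 0.38). On the mean the two forming and breaking bonds have come 56% of their way at the saddle point; the 152 steps of its class computed alike show a median of 51%, eight of ten between 49% and 54%: this step lies over the upper end of that span. These steps split at their median reaction energy, +1.4 kcal/mol: the half with the lower reaction energies has its saddle points at a median of 50%, the other half at 52%: in this class the bonds have come less far at the saddle points of the steps with the lower reaction energies; this step is of the half with the higher reaction energies. Taken class by class, 87 classes computed alike: the classes' saddle points lie at a median of 27% in the third with the most downhill median reaction energies (-107.9 kcal/mol to -31.5 kcal/mol), 39% in the middle third, 51% in the third at the uphill end (-9.5 kcal/mol to +39.7 kcal/mol); this step's class, at +1.4 kcal/mol, belongs to the last third; for related steps textbooks know this direction, the more downhill the earlier the saddle point, as the Hammond postulate.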